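Let us start with the drawing on the board: `CC[C@:3]12[C@H](CC#N)C(C)(C)[C@H:9]([N:8]=[N:4]1)[N:6]=[N:7]2>>CC[C:3]1=[N:4][N:8]=[CH:9]C(C)(C)[C@H]1CC#N.[N:6]#[N:7]`. The forecaster reasoned that the driving force should be very large. Dinitrogen was expected to depart as an exceptionally stable fragment. It would leave behind a conjugated ring in place of a bicycle.

As drawn, from left to right, this step is a retro-Diels-Alder loss of dinitrogen from the bridged adduct of an azine and an alkene or allene.

Before we follow that thought any further, we should read the drawing slowly. C3 carries the ethyl group, and C9 carries a hydrogen. These two bridgehead atoms are joined by three bridges. One bridge is the pair N4 and N8, and another is the pair N7 and N6. The third is made of two carbons, one bearing the cyanomethyl group and the other bearing two methyl groups. C3-N7 and N6-C9 break, and N6 and N7 leave as dinitrogen, with N7-N6 rising to a triple bond. In the ring that stays, C3-N4 rises to a double bond and C9-N8 rises to a double bond, while N8-N4 drops to a single bond.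

Now back to the forecaster. The forecaster concluded that a step so strongly downhill should have an early transition state. The forecaster pictured the two breaking bonds as stretched but still short of the point where the fragments separate. The forecaster thought that the ethyl group on C3 would make C3-N7 the weaker bond and so slightly longer at the transition state than N6-C9. The forecaster argued that the azo bridge of N4 and N8 would stabilise the transition state since that bridge was poised to join the conjugated product. The barrier should then stay below that of a simple saturated azo bicycle losing dinitrogen.

With that on the board, we can turn to the calculation and take the height of the step. For the energies, what follows is electronic energy at ωB97M-V/def2-TZVP on geometries from B3LYP-D3(BJ)/def2-SVP in the gas phase, with each barrier counted from the minimum at the reactant end of the path, wherever nothing else is named. The calculation gives a 12.7 kcal/mol barrier in electronic energy above the minimum at the reactant end of the path at ωB97M-V/def2-TZVP//B3LYP-D3(BJ)/def2-SVP in the gas phase. The blind forecast of 24.0 kcal/mol for the barrier in electronic energy above the minimum at the reactant end of the path at ωB97M-V/def2-TZVP//B3LYP-D3(BJ)/def2-SVP in the gas phase turned out 11.3 kcal/mol too high. For the step as a whole, we can write down a -36.6 kcal/mol reaction energy in electronic energy between the minima at the two ends of the path at ωB97M-V/def2-TZVP//B3LYP-D3(BJ)/def2-SVP in the gas phase.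

What does the top of the path look like? The optimised structure there has a single imaginary frequency of 519i cm-1, and the path runs in one stage. Let us look at the motion in that mode, bond by bond. Of the stretching of the two breaking bonds in the imaginary mode, C3-N7 makes up 50%. Of the stretching of the two breaking bonds in the imaginary mode, N6-C9 makes up 50%.

Next we take the distances, one bond at a time. For the bond to C3, the calculation has C3-N7 measuring 1.48 Å at the reactant end of the path, and then C3-N7 measuring 1.86 Å at the transition state. The forecast of 2.02 Å for C3-N7 turned out 0.16 Å too long. On the other bridgehead, we find N6-C9 measuring 1.47 Å at the reactant end of the path, and then N6-C9 measuring 1.78 Å at the transition state. The forecast of 1.96 Å for N6-C9 turned out 0.18 Å too long. Side by side, N6-C9 at the transition state, 1.78 Å, is shorter than C3-N7, 1.86 Å.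

To go beyond distances we need a scale for the electrons, and here the bond orders are of Wiberg's kind, in the IAO basis and the charges are IAO charges, at B3LYP-D3(BJ)/def2-SVP. The two breaking bonds show a bond order of 0.52 for C3-N7 at the transition state and a bond order of 0.58 for N6-C9. In the ring that stays, we read a bond order of 1.28 for C3-N4, a bond order of 1.27 for C9-N8 and a bond order of 1.53 for N8-N4. The departing pair shows a bond order of 2.35 for N7-N6.

We can also follow the charge on that departing pair. The calculation has -0.12 e on N7 at the reactant end of the path and -0.06 e on N7 at the transition state. Its partner carries -0.11 e on N6 at the reactant end of the path and -0.04 e on N6 at the transition state.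

Last comes the question of how far along the path the saddle point stands. C3-N7 has made 46% of its change in bond order. N6-C9 has made 40% of its change in bond order. On average the two breaking bonds stand at 43% of their change in bond order. The blind forecast that the transition state would be early does not hold: the transition state is central.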